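`CC(=O)[N-:2][N+:1](C)=[CH2:8].C[C:7]#[C:3]c1ccoc1`

Which of C8-C3, N2-C7, C8-N1 and C3-C7 have to be made, and which have to be broken, in `CC(=O)[N-:2][N+:1](C)=[CH2:8].C[C:7]#[C:3]c1ccoc1>>CC(=O)[N:2]1[N:1](C)[CH2:8][C:3](c2ccoc2)=[C:7]1C`?

As drawn, from left to right, this step is a 1,3-dipolar cycloaddition of an azomethine imine to an alkyne.

C8-C3 and N2-C7 form. No bond is drawn as breaking outright: C8-N1 drops to a single bond, and C3-C7 drops to a double bond.

What does the azomethine imine bring to these changes? `[CH2:8]=[N+:1](C)[N-:2]C(C)=O` is an open chain of C8, N1 and N2. C8 is an unsubstituted methylene end, double-bonded to N1. N1 carries a methyl group and the formal positive charge. N2 carries an acetyl group and the formal negative charge.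

What does the alkyne bring? In `C[C:7]#[C:3]c1ccoc1`, C3 and C7 are the two ends of the triple bond, and neither bears hydrogen. C7 carries a methyl group. C3 carries a furan ring, attached through a ring carbon that is not bonded to the ring oxygen. The two ends differ, and the drawing pairs them: the methylene end C8 meets the furan-bearing C3, and N2 meets the methyl-bearing C7.

What is new in the product? `CC(=O)[N:2]1[C:7](C)=[C:3](c2ccoc2)[CH2:8][N:1]1C` holds a five-membered ring of N1, N2, C7, C3 and C8. Its two nitrogens are formally neutral, and C8 is now a saturated ring methylene bonded to C3.

Barriers from the separated molecules, in electronic energy, in the gas phase, on geometries optimised at B3LYP-D3(BJ)/def2-SVP. At M06-2X/def2-TZVP this step's barrier is 16.6 kcal/mol, at ωB97M-V/def2-TZVP 15.3 kcal/mol: a move by -1.3 kcal/mol. Computed alike, 392 steps of its class show a median move of -1.1 kcal/mol; eight of ten moves range from -1.6 kcal/mol to -0.5 kcal/mol: this step lies inside that span. Take what M06-2X/def2-TZVP gives for the barrier of a next step computed alike, add the class's median, and the result estimates the ωB97M-V/def2-TZVP barrier within an allowance of 0.6 kcal/mol: eight of ten or more of the steps counted came within the allowance. With no median added, this step's two barriers, 16.6 kcal/mol and 15.3 kcal/mol, are 1.3 kcal/mol apart; the class's median added gives a sum of 15.5 kcal/mol, 0.2 kcal/mol away: within the allowance. This step is one of the 392 steps counted.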